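Let us put the step on the board: `C(/C)(=N/N=C(/NC[CH:2]=[CH2:8])S)c1ccc(C)nn1.c1(F)ccc(cc1)[C:9]#[N+:3][O-:5]>>c1cc(C)nnc1/C(C)=N/N=C(/NC[C@@H:2]1[O:5][N:3]=[C:9](c2ccc(F)cc2)[CH2:8]1)S`.

The forecaster thought first of one single step, in which both new bonds would form with no intermediate. As drawn, the step is a cycloaddition of a nitrile oxide to a terminal alkene. The forecaster saw the structures, the changing bonds, the method and the questions, and no number. We read the drawing together. C2 and C8 are the two alkene carbons, and C8 is the terminal methylene. C9, N3 and O5 make up the nitrile oxide, with the fluorophenyl group on C9. C8-C9 forms and C2-O5 forms. The product holds a five-membered ring.

The forecaster reasoned that the step should be strongly exothermic because two sigma bonds replace two pi components. The forecaster expected the transition state to resemble the reactants and the forming bonds to remain long. It reasoned that the open terminal carbon should make C8-C9 the more advanced of the two bonds. It also thought that O5 must approach the less open internal carbon C2, so that C2-O5 should remain the looser contact.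

Then the barrier. The forecaster reasoned that the unactivated alkene would get little electronic help. The forecaster argued that the nitrile oxide must bend at C9 and at nitrogen, and that this distortion should be the main cost. It reasoned that such dipoles should be reactive nevertheless. The forecaster expected contact between the aryl ring and the large substrate to bring the figure down somewhat in the gas phase.

Now we turn to the calculation. The neural network potential OrbMol v2 supplied energies and coordinates. The potential imitates ωB97M-V with def2-TZVPD. Energies and geometries both include a correction from a small network trained on similar steps at the potential's target DFT level. Counting starts at the separate molecules, in gas-phase electronic energy. Comparing the two sides of the board, we have an energy of reaction of -59.3 kcal/mol between the isolated, relaxed molecules of both sides. For the climb, the computation gives a 6.7 kcal/mol barrier. The blind forecast of 10.0 kcal/mol for the barrier ended up 3.3 kcal/mol too high. One starting conformer stands behind the barrier.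

Next we look at the bonds themselves. GFN2-xTB yielded the Wiberg bond orders and the charges. Among the bonds drawn on the left we find a bond order of 1.70 for C8-C2 at the transition state, a bond order of 2.08 for C9-N3 and a bond order of 1.36 for N3-O5. The two new contacts carry a bond order of 0.27 for C8-C9 and a bond order of 0.18 for C2-O5. The new ring has a C8-C9 separation of 1.50 Å in the path's last minimum and a C2-O5 distance of 1.44 Å in the path's last minimum.

Back at the transition state, we measure the carbon-carbon contact and read a C8-C9 distance of 2.14 Å in the transition structure. The forecast of 2.22 Å for C8-C9 turned out 0.08 Å too long. On the oxygen side, the optimised structure has C2-O5 of length 2.33 Å in the transition state. The guess of 2.40 Å for C2-O5 came out 0.07 Å too long.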